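`CC(=O)[C:8]#[N+:5][N-:6]C.C[C:3]([N+](=O)[O-])=[CH2:2]`

What actually happens to the atoms when these two molecules join into a ring?

Let us begin with the ring of five atoms in which the bonds change: C8, N5, N6, C2 and C3. Three of them come from one molecule and two from the other. Here is the reaction as drawn, with those atoms labelled: `CC(=O)[C:8]#[N+:5][N-:6]C.C[C:3]([N+](=O)[O-])=[CH2:2]>>CC(=O)[C:8]1=[N:5][N:6](C)[CH2:2][C@@:3]1(C)[N+](=O)[O-]`.

As drawn, from left to right, this step is a 1,3-dipolar cycloaddition of a nitrile imine to an alkene.

Take the molecule on the left, `C[N-:6][N+:5]#[C:8]C(C)=O`. Reading along its chain, an acetyl group sits on C8, C8 is joined to N5 by a triple bond, N5 carries a formal positive charge, and N6 beyond it carries a formal negative charge and a methyl group. The other molecule, `[CH2:2]=[C:3](C)[N+](=O)[O-]`, is an alkene: C2 is a methylene end, and C3 carries a methyl group and a nitro group.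

Now the right-hand side, `CC(=O)[C:8]1=[N:5][N:6](C)[CH2:2][C@@:3]1(C)[N+](=O)[O-]`. Its ring has five members, and C3 holds four different groups. Two bonds form: C8-C3 and N6-C2. C3-C2 drops to a single bond. C8-N5 is drawn triple on the left and double on the right. The formal charges on N5 and N6 are gone from the drawing on the right.

All of that you can read off the structures with a pencil. What the drawing leaves open is where the energy stands along the way, and for that we follow the calculation from the reactant end toward the product end.

Two conventions hold from here on. Here the level is B3LYP-D3(BJ)/def2-SVP in the gas phase, energies are told in electronic energy and a barrier is measured from the complex of the two partners, save where something else is named. Likewise, charges are IAO charges and bond orders are Wiberg bond orders in the IAO basis.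

Watch the distance between C8 and C3, and the distance between N6 and C2. At 25% of the stretch of the path in which the bonds change, the electronic energy at B3LYP-D3(BJ)/def2-SVP in the gas phase is 9.7 kcal/mol above the complex of the two partners, with C8-C3 at 2.50 Å (bond order 0.11), N6-C2 at 2.32 Å (0.19).

Where does the transition state lie? The transition state comes at 37% of the stretch of the path in which the bonds change.

How high does it stand? The calculation finds a barrier that comes to 11.0 kcal/mol above the complex of the two partners, in electronic energy at B3LYP-D3(BJ)/def2-SVP in the gas phase. Beside it stands a barrier that comes to 11.8 kcal/mol above the complex of the two partners, in electronic energy at ωB97M-V/def2-TZVP//B3LYP-D3(BJ)/def2-SVP in the gas phase.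

How far have the two forming bonds come at that saddle point? The two forming bonds have made 26% of their change in bond order at the transition state, on average: by that measure (under 40% early, over 60% late) it is early; where it lies on the way, in per cent of the stretch, is another measure.

Along the path the bonds change in one stage.

Now stay with the atoms C8, C3, N6 and C2 at the next point. At 51% of the stretch of the path in which the bonds change, the electronic energy at B3LYP-D3(BJ)/def2-SVP in the gas phase is 8.4 kcal/mol above the complex of the two partners, with C8-C3 at 2.20 Å (bond order 0.37), N6-C2 at 2.05 Å (0.50).

The path goes on beyond the point at 51% of that stretch: the energy there is still 64.1 kcal/mol above the minimum at the product end of the path.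

The step carries a reaction energy of -55.7 kcal/mol between the minima at the two ends of the path, in electronic energy at B3LYP-D3(BJ)/def2-SVP in the gas phase.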